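`C[C:7](=O)/[C:9](N)=[C:8](/N)[OH:1]`

As drawn, `N/[C:8](O)=[C:9](\N)[C:7](=[O:6])[CH3:3]` is a single molecule in which every reacting atom carries a heteroatom or stands next to one. C7 is the carbon of a methyl ketone: it bears the methyl carbon C3 and the doubly bonded oxygen O6. C7 is attached to C9, which carries an amino group and is doubly bonded to C8. C8 in turn carries a second amino group and a hydroxyl group, whose oxygen is called O1 in the labelling of the second path, `C[C:7](=O)/[C:9](N)=[C:8](/N)[OH:1]`.

From this one structure two rearrangements were followed. On path 1 the methyl group changes its place: C3-C7 breaks and C3-C8 forms, which gives `[CH3:3][C@:8](N)(O)[C:9](N)=[C:7]=[O:6]`, where C9 and C7 are drawn with a double bond and C8 has become a carbon with four single bonds. On path 2 the hydroxyl oxygen changes its place: C7-O1 forms, while C9-C7 breaks and C8-O1 breaks, and the molecule falls into `CC(=O)O` and `NC#CN`. The reacting atoms of path 2 form a ring of four atoms at the transition state.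

A forecast made from the structures alone took up the fork as follows. The forecaster reasoned that a methyl group is a poor migrating group in a shift across three carbons. It would have to detach almost entirely, the forecaster thought, with little overlap to carry it across. The forecaster argued that the groups on C8 could not assist the incoming carbon. For the fragmentation, the forecaster judged that an oxygen moving onto a carbonyl carbon should be a natural motion, and that the amino groups would stabilise the emerging alkyne. The forecaster expected that path 2 would have the lower barrier, and that the margin would be wide.

One convention precedes the energies: unless something else is named, an energy here is an electronic energy at ωB97M-V/def2-TZVP on geometries from B3LYP-D3(BJ)/def2-SVP in the gas phase, and a barrier is counted from the minimum at the reactant end of the path. On the question of which barrier lies below the other, the blind forecast that path 2 would have the lower barrier holds: the barrier in electronic energy above the minimum at the reactant end of the path at ωB97M-V/def2-TZVP//B3LYP-D3(BJ)/def2-SVP in the gas phase on path 2, 70.6 kcal/mol, is lower than that on path 1, 72.3 kcal/mol. The blind forecast of 15.0 kcal/mol for the gap by which path 2 would lie below the other, both barriers taken in electronic energy above the minimum at the reactant end of the path at ωB97M-V/def2-TZVP//B3LYP-D3(BJ)/def2-SVP in the gas phase, came out 13.3 kcal/mol too large.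

In the calculation, path 2 is favoured over path 1, of the paths computed, and the barrier in electronic energy above the minimum at the reactant end of the path at ωB97M-V/def2-TZVP//B3LYP-D3(BJ)/def2-SVP in the gas phase of path 2 lies 1.7 kcal/mol below that of path 1. Only three quarters of the levels tried name this same path, and the verdict above belongs to ωB97M-V/def2-TZVP. On the geometry's own level the calculation finds a barrier on path 1 of 72.7 kcal/mol in electronic energy above the minimum at the reactant end of the path at B3LYP-D3(BJ)/def2-SVP in the gas phase. The fragmentation has a barrier on path 2 of 71.8 kcal/mol in electronic energy above the minimum at the reactant end of the path at B3LYP-D3(BJ)/def2-SVP in the gas phase.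

What sets the two saddle points apart is a matter of the individual bonds; by bond order is meant the Wiberg bond order in the IAO basis, at B3LYP-D3(BJ)/def2-SVP. On path 1, C3-C8 has covered 39% of the way to its product bond order at the transition state of path 1, and C3-C7 has covered 63% of the way to its product bond order. Over both of them, the two forming and breaking bonds have made 51% of their change in bond order on average. On path 2, C7-O1 has covered 61% of the way to its product bond order at the transition state of path 2, C9-C7 has covered 32% of the way to its product bond order, and C8-O1 has covered 78% of the way to its product bond order. The sequence within the four-membered ring is settled for two pairs of bonds: at the transition state of path 2, C7-O1 is further along than C9-C7, and C8-O1 is further along than C9-C7 at the transition state of path 2. For the three bonds as a set, the three forming and breaking bonds have made 57% of their change in bond order on average at the transition state of path 2. As to position along the path, the transition state is central in both paths. On how evenly the bonds change, the synchronicity at the transition state of path 1, 0.77, and that at the transition state of path 2, 0.78, are about the same. The product sides remain to be set side by side: the reaction energy in electronic energy between the minima at the two ends of the path at ωB97M-V/def2-TZVP//B3LYP-D3(BJ)/def2-SVP in the gas phase on path 1, 21.2 kcal/mol, is lower than that on path 2, 32.4 kcal/mol.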